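Looking at `N#C[C@@H:2]1[NH:1][CH:6]=[N:7][CH2:3]1` and at the open chain `[N-]=C=[CH:2][NH:1][CH:6]=[N+:7]=[CH2:3]`, the forecaster thought at once of a ring opening in which nothing new is made. We can read the same off the board. The ring has five atoms, C2 carries the cyano group, C3 is the methylene carbon next to it, and C2-C3 breaks. As drawn, the product has a negative formal charge on the terminal nitrogen of the old cyano group and a positive one on N7.

Let us retell the reasoning. The forecaster reasoned that the electrons of the breaking bond would go into the pi systems on both sides. It reasoned that the cyano group would take up the pair on the C2 side, and that N7 would lend its lone pair on the C3 side. The forecaster held that a bond between two saturated carbons should be costly to cleave with no other bond forming alongside. It thought that separated charges in a medium that offers them no support should place the product high above the ring. The forecaster concluded that the barrier should therefore be that of a demanding unimolecular fragmentation. It expected some relief from the cyano group and the lone pair on N7, and it judged that this relief would not change the outcome. On the geometry, the forecaster inferred that the saddle point should come late, and that C2-C3 would be stretched well past its resting length there.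

Now we turn to what the calculation gives, and we begin with geometry. The ring starts with a C2-C3 distance of 1.57 Å at the reactant end of the path. At the saddle point the calculation gives a C2-C3 distance of 2.62 Å at the transition state.

How far has the electronic reorganisation gone at that point? A word on definitions: the bond orders are of Wiberg's kind, in the IAO basis and the charges are IAO charges. The calculation gives C2-C3 with a bond order of 0.31 at the transition state, and C2-C3 has covered 82% of the way to its product bond order. On the methylene side we find C3-N7 with a bond order of 1.56 and N7-C6 with a bond order of 1.48. On the other side of the ring the calculation gives C2-N1 with a bond order of 1.16.

Where does the charge go? For the carbon bearing the cyano group the calculation gives -0.05 e on C2 at the reactant end of the path, and then -0.23 e on C2 at the transition state. For the methylene carbon it gives -0.13 e on C3 at the reactant end of the path and -0.13 e on C3 at the transition state.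

Now the energies, and here we need a convention: what follows is electronic energy at B3LYP-D3(BJ)/def2-SVP in the gas phase wherever nothing else is named, with each barrier counted from the minimum at the reactant end of the path. The calculation gives a reaction energy of 35.5 kcal/mol in electronic energy between the minima at the two ends of the path at B3LYP-D3(BJ)/def2-SVP in the gas phase. For the height of the saddle point we have three functionals to put side by side: on this one geometry the barrier in electronic energy above the minimum at the reactant end of the path in the gas phase comes to 48.5 kcal/mol at M06-2X/def2-TZVP, 51.5 kcal/mol at ωB97M-V/def2-TZVP and 39.7 kcal/mol at B3LYP-D3(BJ)/def2-SVP.

That leaves the three guesses, one at a time. On the height of the climb, the blind forecast of 60.0 kcal/mol for the barrier in electronic energy above the minimum at the reactant end of the path at B3LYP-D3(BJ)/def2-SVP in the gas phase came out 20.3 kcal/mol too high. On the stretched bond, the blind forecast of 2.20 Å for C2-C3 at the transition state came out 0.42 Å too short. On where the saddle point lies along the path, the blind forecast that the transition state would be late holds: this is a late transition state. This step's reaction energy is better taken from ωB97M-V/def2-TZVP, which on the same geometries gives +49.7 kcal/mol.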